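`N#CC[N:7]=[N+:5]=[N-:9].N#C[C:8](C#N)=[CH2:1]>>N#CC[N:7]1[N:5]=[N:9][CH2:1][C:8]1(C#N)C#N`

`Fc1cccc([N:7]=[N+:5]=[N-:9])c1.N#C[C:8](C#N)=[CH2:1]>>N#C[C:8]1(C#N)[N:7](c2cccc(F)c2)[N:5]=[N:9][CH2:1]1`

The two reactions shown share their class: either one, taken from left to right as drawn, is a 1,3-dipolar cycloaddition of an azide to an alkene.

Between the two structures a single thing changes: the cyanomethyl member has a cyanomethyl group on N7, and the 3-fluorophenyl member has a 3-fluorophenyl group there. On the left-hand side of each reaction stand two separate molecules. One is the azide, a straight chain of three nitrogens running N7, N5, N9, drawn with a positive charge on N5 and a negative charge on N9. The other is the alkene, with two cyano groups on C8 and a double bond from C8 to the methylene carbon C1. On the right-hand side of each reaction stands one molecule, a five-membered ring of N7, N5, N9, C1 and C8, with no formal charges. Two bonds form, in both reactions alike: N7-C8 and N9-C1. The ring has these two as new bonds. N7-N5 drops to a single bond, and C8-C1 drops to a single bond. The varied group sits directly on an atom whose bonds change. On the left-hand side it hangs on the end nitrogen of the azide, and on the right-hand side it hangs on the ring nitrogen N7, which is bonded to C8. In the cyanomethyl member, a methylene carbon joins N7 and the cyano group of that substituent lies one carbon away. In the 3-fluorophenyl member, a ring carbon joins N7, and the fluorine stands meta to that carbon.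

Two reaction energies within 1.0 kcal/mol of each other are too close to call; otherwise the more negative one is named as the lower; either member's reaction energy is a difference between the separate, relaxed molecules of the two sides: right-hand side less left-hand side; the four reaction energies are electronic energies, computed for the gas phase; reactants and products keep the structures optimised at B3LYP-D3(BJ)/def2-SVP, at whichever level their energy is computed. The reaction energies at B3LYP-D3(BJ)/def2-SVP are -17.6 kcal/mol (the cyanomethyl member) and -16.3 kcal/mol (the 3-fluorophenyl member); the cyanomethyl member's reaction energy is the lower of the two, by 1.3 kcal/mol. For the reaction energy at B3LYP-D3(BJ)/def2-TZVP the calculation returns -10.8 kcal/mol for the cyanomethyl member and -10.0 kcal/mol for the 3-fluorophenyl member; neither is named as the lower, since 0.8 kcal/mol is too close to call. Subtracting the cyanomethyl member's reaction energy from the 3-fluorophenyl member's gives the energy of a formal exchange: the 3-fluorophenyl member's reaction forwards, the cyanomethyl member's backwards. The step from B3LYP-D3(BJ)/def2-SVP to B3LYP-D3(BJ)/def2-TZVP changes the reaction energy of the cyanomethyl member by +6.8 kcal/mol and that of the 3-fluorophenyl member by +6.3 kcal/mol; with its sign, the difference is +1.3 kcal/mol before and +0.8 kcal/mol after the change, 0.5 kcal/mol apart. Within the class (490 counted pairs from 505 reactions), a reaction energy shifts by 6.8 kcal/mol in the median, a difference by 0.4 kcal/mol (sizes only); eight in ten differences change by 0.9 kcal/mol at most; of 350 pairs with a lower member at B3LYP-D3(BJ)/def2-SVP, that member is still the lower at B3LYP-D3(BJ)/def2-TZVP in 299, the other one in 1, and the call is too close in 50; that count includes this pair. Looking ahead to the next pair of this class, the difference at B3LYP-D3(BJ)/def2-TZVP can be put equal to the one at B3LYP-D3(BJ)/def2-SVP, a rule that is off by 0.9 kcal/mol or less eight times out of ten; the ranking is kept in 299 of 350 ranked pairs; for a single reaction energy the median shift is 6.8 kcal/mol, two times the difference's 0.4 kcal/mol or more; agreement between the two settings is counted; the accuracy of either level is a separate matter. In this pair the difference changes by 0.5 kcal/mol, within the rule's 0.9 kcal/mol; and a ranking is possible at B3LYP-D3(BJ)/def2-SVP (the cyanomethyl member lower) but not at B3LYP-D3(BJ)/def2-TZVP.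

How often such an estimate holds was counted on some computed cases of the class; for further cases it may hold less often.

The reaction energies are better taken from ωB97M-V/def2-TZVP, which on the same geometries gives -20.9 kcal/mol for the cyanomethyl member and -20.2 kcal/mol for the 3-fluorophenyl member.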